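Which bonds have to change in `CC(C)O[C@@H:3]1[CH2:1][CH:8]=[N:4]1>>CC(C)O/[CH:3]=[N:4]/[CH:8]=[CH2:1]`? C1-C3 breaks, and that opens the four-membered ring of C1, C3, N4 and C8. C8-N4 drops to a single bond. C1-C8 rises to a double bond, and N4-C3 rises to a double bond as well. The isopropoxy group stays on C3, and C1 becomes the methylene end of a vinyl group on N4. As drawn, from left to right, this step is a four-electron ring opening of a 1-azetine.

A sceptic asks where the structures come from. The saddle point and the minima on both sides were optimised at B3LYP-D3(BJ)/def2-SVP. Each further level here is a single point on those structures. Three things now need answers. How high is the barrier at the level of the optimisation? What do the other levels give for that barrier and for the reaction energy? And by how much does each barrier differ from the one at the level of the optimisation?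

The first answer needs a convention. Unless something else is named, an energy here is an electronic energy at B3LYP-D3(BJ)/def2-SVP in the gas phase, and a barrier is counted from the reactant at its lowest located minimum. With that settled, the step must pass a 20.6 kcal/mol barrier in electronic energy above the reactant at its lowest located minimum at B3LYP-D3(BJ)/def2-SVP in the gas phase. How much weight can the figure from one level carry? Start with another functional on the basis set of the optimisation, where the step must pass a 22.6 kcal/mol barrier in electronic energy above the reactant at its lowest located minimum at PBE0-D3(BJ)/def2-SVP//B3LYP-D3(BJ)/def2-SVP in the gas phase. A further functional on that basis set brings a 24.3 kcal/mol barrier in electronic energy above the reactant at its lowest located minimum at ωB97X-D/def2-SVP//B3LYP-D3(BJ)/def2-SVP in the gas phase. With that functional on another basis set, the calculation arrives at a 24.0 kcal/mol barrier in electronic energy above the reactant at its lowest located minimum at ωB97X-D/6-311+G(d,p)//B3LYP-D3(BJ)/def2-SVP in the gas phase. The last level changes both functional and basis set, and there the step faces a 24.0 kcal/mol barrier in electronic energy above the reactant at its lowest located minimum at M06-2X/6-31G(d)//B3LYP-D3(BJ)/def2-SVP in the gas phase.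

The barrier leaves open where the product lies relative to the reactant, and that needs a count of its own. The level of the optimisation returns a reaction energy in electronic energy between the separate, relaxed molecules of the two sides at B3LYP-D3(BJ)/def2-SVP in the gas phase that comes to -21.0 kcal/mol. Taking the levels in the order used for the barriers, the step shows a reaction energy in electronic energy between the separate, relaxed molecules of the two sides at PBE0-D3(BJ)/def2-SVP//B3LYP-D3(BJ)/def2-SVP in the gas phase that comes to -16.3 kcal/mol. Then comes a reaction energy in electronic energy between the separate, relaxed molecules of the two sides at ωB97X-D/def2-SVP//B3LYP-D3(BJ)/def2-SVP in the gas phase that comes to -15.5 kcal/mol. Next stands a reaction energy in electronic energy between the separate, relaxed molecules of the two sides at ωB97X-D/6-311+G(d,p)//B3LYP-D3(BJ)/def2-SVP in the gas phase that comes to -15.3 kcal/mol. The last entry is a reaction energy in electronic energy between the separate, relaxed molecules of the two sides at M06-2X/6-31G(d)//B3LYP-D3(BJ)/def2-SVP in the gas phase that comes to -15.5 kcal/mol.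

One question is still open: how far does each barrier lie from the one at the level of the optimisation? The shifts come in the same order of levels. In electronic energy in the gas phase, the change from B3LYP-D3(BJ)/def2-SVP to PBE0-D3(BJ)/def2-SVP//B3LYP-D3(BJ)/def2-SVP raises the barrier, counted from the reactant at its lowest located minimum, by 2.0 kcal/mol. For the next level, in electronic energy in the gas phase, the change from B3LYP-D3(BJ)/def2-SVP to ωB97X-D/def2-SVP//B3LYP-D3(BJ)/def2-SVP raises the barrier, counted from the reactant at its lowest located minimum, by 3.7 kcal/mol. With the other basis set, in electronic energy in the gas phase, the change from B3LYP-D3(BJ)/def2-SVP to ωB97X-D/6-311+G(d,p)//B3LYP-D3(BJ)/def2-SVP raises the barrier, counted from the reactant at its lowest located minimum, by 3.4 kcal/mol. And for the last level, in electronic energy in the gas phase, the change from B3LYP-D3(BJ)/def2-SVP to M06-2X/6-31G(d)//B3LYP-D3(BJ)/def2-SVP raises the barrier, counted from the reactant at its lowest located minimum, by 3.4 kcal/mol.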